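Student: How high is the barrier of this step, and how much does that number depend on the level of theory?

Tutor: Two bonds have to be made in `F[C:8](=[CH2:6])[CH:1]=[O:2].CCS[CH:9]=[CH2:7]>>CCS[C@H:9]1[O:2][CH:1]=[C:8](F)[CH2:6][CH2:7]1`: C6-C7 and O2-C9. C6 is the methylene end of `[CH2:6]=[C:8](F)[CH:1]=[O:2]`, bonded to C8, the carbon that carries the fluorine, and O2 is the oxygen double-bonded to C1. In `[CH2:7]=[CH:9]SCC`, C7 is the methylene end and C9 carries the ethylthio group. Nothing has to be broken outright. In the drawing, C6-C8 drops to a single bond, C1-O2 drops to a single bond, C7-C9 drops to a single bond, and C8-C1 rises to a double bond. The two new bonds close a ring of six atoms in `CCS[C@@H:9]1[CH2:7][CH2:6][C:8](F)=[CH:1][O:2]1`: O2, C1, C8, C6, C7 and C9.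

The step drawn here, read from left to right, is a hetero-Diels-Alder reaction of a heterodiene with an alkene.

The saddle point and the minima on both sides were optimised at B3LYP-D3(BJ)/def2-SVP. At the saddle point the reacting atoms form a ring of six atoms, and the shape of the transition state is endo. Now the open questions. How high does the saddle point stand above the separated molecules? What does the step as a whole come to in energy? And what do other levels give on these same geometries?

For the first two questions, the level is B3LYP-D3(BJ)/def2-SVP in the gas phase, the energies are given in electronic energy and a barrier is counted from the separated molecules, unless something else is named. On those geometries the calculation gives a barrier of 8.3 kcal/mol above the separated molecules, in electronic energy at B3LYP-D3(BJ)/def2-SVP in the gas phase. The step as a whole comes out with a -32.3 kcal/mol reaction energy between the separate, relaxed molecules of the two sides, in electronic energy at B3LYP-D3(BJ)/def2-SVP in the gas phase.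

Next come single points on each of the same geometries. The saddle point then yields a barrier of 16.0 kcal/mol above the separated molecules, in electronic energy at M06-2X/def2-TZVP//B3LYP-D3(BJ)/def2-SVP in the gas phase. For the step as a whole, the computed value is a -32.0 kcal/mol reaction energy between the separate, relaxed molecules of the two sides, in electronic energy at M06-2X/def2-TZVP//B3LYP-D3(BJ)/def2-SVP in the gas phase. How far does this barrier stand from the first one? In electronic energy in the gas phase, the change from B3LYP-D3(BJ)/def2-SVP to M06-2X/def2-TZVP//B3LYP-D3(BJ)/def2-SVP raises the barrier, counted from the separated molecules, by 7.7 kcal/mol.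

One more set of single points remains on these geometries. Here the saddle point yields a barrier of 8.8 kcal/mol above the separated molecules, in electronic energy at PBE0-D3(BJ)/def2-TZVP//B3LYP-D3(BJ)/def2-SVP in the gas phase. The step as a whole comes out with a -34.9 kcal/mol reaction energy between the separate, relaxed molecules of the two sides, in electronic energy at PBE0-D3(BJ)/def2-TZVP//B3LYP-D3(BJ)/def2-SVP in the gas phase. And the distance from the geometry's own level? In electronic energy in the gas phase, the change from B3LYP-D3(BJ)/def2-SVP to PBE0-D3(BJ)/def2-TZVP//B3LYP-D3(BJ)/def2-SVP moves the barrier, counted from the separated molecules, by 0.5 kcal/mol: the two values count as about the same.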